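`C[B@@H-:6](c1ccccc1F)[N+:4](C)=[CH2:1]`

Boron B6 in `C[B@@H-:6](c1ccccc1F)[N+:4](C)=[CH2:1]>>C[B:6](c1ccccc1F)[N:4](C)[CH3:1]` bears a methyl group, a phenyl ring with fluorine on the carbon next to the point of attachment, the hydrogen H6 and the nitrogen N4, while N4 bears a methyl group besides B6 and is double-bonded to the methylene end C1. As drawn, from left to right, this step is a hydride shift from boron to carbon in the Lewis adduct of a borane and an imine. The step starts from the Lewis adduct of the borane and the imine, and the B-N bond stays; the saddle point and the path are computed here for that adduct alone, in the gas phase. The reactant is drawn with two formal charges, minus on the four-coordinate B6 and plus on N4. H6 passes from B6 to C1: the H6-C1 bond forms and the B6-H6 bond breaks. C1-N4 drops to a single bond. C1 changes from a methylene carbon with two hydrogens to a methyl carbon with three. In the product, B6 is three-coordinate and bears the methyl group, the fluorinated ring and N4, and neither atom carries a formal charge. N4 there bears two methyl groups, one of them built on C1. The stereocentre drawn at B6 in the reactant has no counterpart in the product. Barriers are told in electronic energy, at B3LYP-D3(BJ)/def2-SVP; the structures are the gas-phase ones throughout, and a solvent model is laid on them in single-point calculations; each barrier stands above the reactant at its lowest located minimum. For this step a barrier of 30.4 kcal/mol in the gas phase stands beside one of 31.8 kcal/mol in a conductor-like polarizable continuum model of toluene; that makes a shift of +1.4 kcal/mol. In the class as counted, 108 steps, the barrier shifts by a median of +1.4 kcal/mol, in eight of ten steps by +1.0 kcal/mol to +1.8 kcal/mol; this step is one of the counted; it lies within that span. For a further step that belongs to this class, to get the barrier in the conductor-like model of toluene, add 1.4 kcal/mol to the one in the gas phase, plus or minus 0.4 kcal/mol, the farthest that the span runs from its median; the margin is as wide as the shift scatters in the class and says nothing of a model's accuracy. For the step at hand, 30.4 kcal/mol plus 1.4 kcal/mol gives 31.8 kcal/mol, the very value computed in the conductor-like model of toluene, to the tenth; had nothing been added, 1.4 kcal/mol would lie between the two.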